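Question: how high is the barrier of the step `C/[N:8]=[CH:4]/[O:3][c:5]1ccc(Cl)cn1>>C[N:8]([CH:4]=[O:3])[c:5]1ccc(Cl)cn1`, and how far does that number differ from one level of theory to another?

Two bonds have to change as drawn: C5-N8 forms and C5-O3 breaks. C5 is a carbon of a six-membered ring that holds one ring nitrogen, right beside C5, and a chlorine substituent. In the reactant this carbon carries O3; in the product it carries N8. O3 and N8 both stay bonded to C4, and the methyl group stays on N8, so the ring passes from one end of the three-atom unit O3, C4, N8 to the other. In the drawing, O3-C4 rises to a double bond and C4-N8 drops to a single bond, while C4 keeps its hydrogen. N8 ends with three carbon neighbours. Nothing joins or leaves, and neither side carries a formal charge, so the two species are isomers.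

The step drawn here, read from left to right, is a Chapman rearrangement.

What has to be found is the height of the saddle point for this shift of the ring, and how each level of theory places it. The saddle point and the minima on both sides were optimised at B3LYP-D3(BJ)/def2-SVP in the gas phase. Every other level here is a single point on those structures. The level is B3LYP-D3(BJ)/def2-SVP in the gas phase and the energies are given in electronic energy, unless something else is named; a barrier is counted from the reactant at its lowest located minimum.

How high is the saddle point at the level of the optimisation? The step has a barrier of 40.1 kcal/mol in electronic energy above the reactant at its lowest located minimum at B3LYP-D3(BJ)/def2-SVP in the gas phase. What energy separates the two ends of the step? The calculation has a reaction energy in electronic energy between the separate, relaxed molecules of the two sides at B3LYP-D3(BJ)/def2-SVP in the gas phase that comes to -23.9 kcal/mol.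

How far from these numbers do the other levels stand? Take the first single point on those structures. The step now has a barrier of 40.4 kcal/mol in electronic energy above the reactant at its lowest located minimum at B3LYP/def2-SVP//B3LYP-D3(BJ)/def2-SVP in the gas phase. For its two ends there is a reaction energy in electronic energy between the separate, relaxed molecules of the two sides at B3LYP/def2-SVP//B3LYP-D3(BJ)/def2-SVP in the gas phase that comes to -22.2 kcal/mol. Going from B3LYP-D3(BJ)/def2-SVP to B3LYP/def2-SVP//B3LYP-D3(BJ)/def2-SVP, in electronic energy in the gas phase, moves the barrier, counted from the reactant at its lowest located minimum, by 0.4 kcal/mol, which counts as about the same.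

One further single point on the same structures remains. Here the step has a barrier of 40.5 kcal/mol in electronic energy above the reactant at its lowest located minimum at ωB97X-D/def2-SVP//B3LYP-D3(BJ)/def2-SVP in the gas phase. Its two ends come with a reaction energy in electronic energy between the separate, relaxed molecules of the two sides at ωB97X-D/def2-SVP//B3LYP-D3(BJ)/def2-SVP in the gas phase that comes to -24.7 kcal/mol. Going from B3LYP-D3(BJ)/def2-SVP to ωB97X-D/def2-SVP//B3LYP-D3(BJ)/def2-SVP, in electronic energy in the gas phase, moves the barrier, counted from the reactant at its lowest located minimum, by 0.5 kcal/mol, which counts as about the same.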